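Notes on one step, read off the drawings. The alcohol `COC(OC)[CH2:6][OH:3]` carries its hydroxyl group on C6, and C6 also bears H6, a second hydrogen and a neighbouring carbon with two methoxy groups on it. The ketone `C[C:8](C(F)(F)F)=[O:5]` has its carbonyl carbon C8 flanked by a methyl group and a trifluoromethyl group, with O5 as the carbonyl oxygen. The right-hand side is `COC(OC)[CH:6]=[O:3]` plus `C[C@H:8](C(F)(F)F)[OH:5]`.

As drawn, from left to right, this step is an uncatalysed transfer of two hydrogens from an alcohol to a carbonyl group.

Each hydrogen has its own pair of atoms. H6 goes from carbon to carbon: H6-C6 breaks and H6-C8 forms. H3 goes from oxygen to oxygen: O3-H3 breaks and H3-O5 forms. That makes two bonds that form and two that break, all in the same step. The two atoms that give up a hydrogen, C6 and O3, are bonded to each other; so are the two atoms that take one, C8 and O5. The remaining changes belong to those two carbon-oxygen bonds: C6-O3 rises to a double bond, and C8-O5 drops to a single bond. The methoxy groups, the carbon that holds them, the second hydrogen on C6, and the methyl and trifluoromethyl groups on C8 keep their bonds as drawn.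

New on the right: C6 is now an aldehyde carbon, O5 now bears the former H3, and C8 now bears the former H6. That gives C8 four different groups, and the drawing assigns it one definite configuration.

Barriers from the separated molecules, in electronic energy, in the gas phase, on geometries optimised at B3LYP-D3(BJ)/def2-SVP. At M06-2X/def2-TZVP this step's barrier is 27.9 kcal/mol, at ωB97M-V/def2-TZVP 28.8 kcal/mol: a move by +0.9 kcal/mol. Of its class 92 steps are computed alike: for them that move has a median of +1.3 kcal/mol, and eight of ten lie between +0.9 kcal/mol and +1.6 kcal/mol: this step lies at the lower edge of that span. For a next step of this class computed alike: add the class's median to the barrier at M06-2X/def2-TZVP and allow for 0.4 kcal/mol: in eight of ten or more of these steps the sum lay that near the barrier at ωB97M-V/def2-TZVP. On this step itself 27.9 kcal/mol with the median added gives 29.2 kcal/mol, 0.4 kcal/mol from the 28.8 kcal/mol at ωB97M-V/def2-TZVP: within that allowance; with nothing added the two barriers lie 0.9 kcal/mol apart; this step is itself among the 92 steps counted.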